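`C[Si](C)(C)[N:4]=[N+:5]=[N-:2].COC[CH:7]=[CH2:6]>>COC[C@H:7]1[N:2]=[N:5][N:4]([Si](C)(C)C)[CH2:6]1`

`C[Si](C)(C)[N:4]=[N+:5]=[N-:2].CC(=O)O[CH:7]=[CH2:6]>>CC(=O)O[C@@H:7]1[N:2]=[N:5][N:4]([Si](C)(C)C)[CH2:6]1`

Taken from left to right as drawn, the one reaction is a 1,3-dipolar cycloaddition of an azide to an alkene and so is the other.

The two reactions differ in one group, the one on C7: methoxymethyl in the methoxymethyl member, acetoxy in the acetoxy member. The left-hand side of each holds two separate molecules. One, in both members, is trimethylsilyl azide, a chain of the nitrogens N4, N5 and N2 with silicon on N4, a positive formal charge on N5 and a negative one on N2. The other is an alkene with the double bond C6-C7 and a methylene end at C6: allyl methyl ether in the methoxymethyl member, vinyl acetate in the acetoxy member. The right-hand side of each holds one molecule, with a ring of five atoms, N2, N5, N4, C6 and C7, and no formal charges. Two bonds are new there, N4-C6 and N2-C7. C6-C7 drops to a single bond, and so does N4-N5. The changed group stands directly on C7, an atom whose bonds change: an alkene carbon on the left, a ring carbon bonded to N2 on the right. In the methoxymethyl member C7 carries a methylene carbon, which bears the methoxy oxygen; in the acetoxy member C7 carries an oxygen, which bears the acetyl carbonyl carbon.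

The reaction energies compared come from the single level B3LYP-D3(BJ)/def2-SVP, for the gas phase; reaction energies are ranked with their signs, the more negative being the lower, and not ranked at 1.0 kcal/mol or less apart; both reaction energies are defined alike: the difference between the separate, relaxed molecules of the two sides, with the left-hand side subtracted; reactants and products keep the structures optimised at B3LYP-D3(BJ)/def2-SVP, where their harmonic frequencies are computed as well; in the zero-point-corrected energy each molecule's electronic energy is raised by the zero-point energy of its harmonic vibrations.

Taken in electronic energy, the reaction energy is -23.6 kcal/mol in the methoxymethyl member's case and -22.0 kcal/mol in the acetoxy member's: the methoxymethyl member is lower in reaction energy by 1.6 kcal/mol.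

In the zero-point-corrected energy the reaction energy of the methoxymethyl member is -19.4 kcal/mol and that of the acetoxy member -17.8 kcal/mol: a difference of 1.6 kcal/mol, and the methoxymethyl member lies lower.

The acetoxy member's reaction energy less the methoxymethyl member's equals the energy of an exchange on paper, in which the acetoxy member's reaction runs forwards and the methoxymethyl member's backwards.

From electronic energy to the zero-point-corrected energy, +4.2 kcal/mol is the shift of the methoxymethyl member's reaction energy and +4.2 kcal/mol that of the acetoxy member's; the difference is +1.6 kcal/mol both times: unchanged to the tenth.

From 505 reactions of this class 490 pairs were formed and counted: signs aside, the median is 4.1 kcal/mol for a reaction energy's shift and 0.2 kcal/mol for a difference's change, and 0.4 kcal/mol bounds the change in eight pairs out of ten; 350 pairs can be ranked in electronic energy, and in the zero-point-corrected energy the ranking is unchanged in 336, reversed in none and lost, as too close, in 14; that count includes this pair.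

In the case of one more pair from this class, the difference in electronic energy is kept as the estimate in the zero-point-corrected energy, with 0.4 kcal/mol either way covering eight cases out of ten; of the 350 ranked pairs the ranking survives in 336; single reaction energies are shifted at least twice as much, 4.1 kcal/mol against 0.2 kcal/mol in the median; whether the harmonic treatment is right in itself, these counts do not say.

In this pair the difference is the same to the tenth at both settings, within the rule's 0.4 kcal/mol; and the methoxymethyl member keeps the lower reaction energy from electronic energy to the zero-point-corrected energy.

How often such an estimate holds was counted on some computed cases of the class; for further cases it may hold less often.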